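What the forecaster could see: the two structures, the bonds that change, the level, the medium and the question put to it. What it could not see: any length, any charge, any energy from the calculation. So, notes to self, start where it started, with the drawing: `C[S:5]Cc1cccc(C(F)(F)F)c1.N#C[CH2:6][Br:9]>>C[S@@+:5](Cc1cccc(C(F)(F)F)c1)[CH2:6]C#N.[Br-:9]`.

The step drawn here, read from left to right, is a bimolecular alkylation of a sulfide by an alkyl halide to a sulfonium salt.

Partner A is `C[S:5]Cc1cccc(C(F)(F)F)c1`, which bears S5, and partner B is `N#C[CH2:6][Br:9]`, which bears C6 and Br9.

Reading the drawing: S5 carries a methyl group and a benzyl arm, and the ring of that arm has a trifluoromethyl group meta to the methylene. C6 is a methylene between the cyano group and Br9. Two bonds change in the same step: S5-C6 forms and C6-Br9 breaks.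

The forecaster reasoned that the cyano group would be the decisive feature. It argued that this group would make the bromide a markedly better substrate than a plain primary bromide. It thought the trifluoromethyl group would slightly weaken the sulfur as a nucleophile, and it judged that effect to be small. From this it expected a barrier lower than that of an ordinary primary bromide. The forecaster expected both partial bonds to be somewhat shorter and tighter than in an unactivated case, and it guessed a length for each. It reasoned that charge separation would push the transition state later, while cyano activation would pull it earlier. It concluded that the balance would land the transition state centrally.

Now the calculation, geometry before energy. The path runs in one stage. The calculation finds a single imaginary frequency of 411i cm-1 and an angle S5-C6-Br9 of 171° at the transition state.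

How long are the two partial bonds? On the bromine side the computed path has C6-Br9 measuring 1.98 Å at the reactant end of the path and C6-Br9 measuring 2.52 Å at the transition state. The forecast of 2.48 Å for C6-Br9 came out 0.04 Å too short, which counts as a hit. For the sulfur side the optimised structures give S5-C6 measuring 1.83 Å at the product end of the path and S5-C6 measuring 2.45 Å at the transition state. The forecast of 2.35 Å for S5-C6 came out 0.10 Å too short, which counts as a hit.

Lengths alone leave open how far each bond has come, so bond orders are the next thing to note. The charges are IAO charges and the bond orders are of Wiberg's kind, in the IAO basis, at B3LYP-D3(BJ)/ma-def2-SVP (with p functions on hydrogen). The optimised saddle point has S5-C6 with a bond order of 0.40 at the transition state and C6-Br9 with a bond order of 0.43. S5-C6 has covered 41% of the way to its product bond order, and C6-Br9 has covered 56% of the way to its product bond order. On average the two forming and breaking bonds stand at 49% of their change in bond order, with a synchronicity of 0.84 at the transition state. In the imaginary mode, S5-C6 makes up 53% of the stretching of the two forming and breaking bonds in the imaginary mode, and C6-Br9 makes up 47% of the stretching of the two forming and breaking bonds in the imaginary mode. The blind forecast that the transition state would be central holds: the transition state is central.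

Where does the charge go? The sulfur end comes first, with S5 with a charge of 0.06 e at the reactant end of the path and S5 with a charge of 0.35 e at the transition state. Beside those stand C6 with a charge of -0.30 e at the reactant end of the path and C6 with a charge of -0.22 e at the transition state. Then come Br9 with a charge of -0.04 e at the reactant end of the path and Br9 with a charge of -0.55 e at the transition state. Counted by molecule, partner A has given up 0.43 e of charge at the transition state, and partner B has taken up 0.43 e of charge at the transition state. For the frontier orbitals of the separate partners, the gap from the HOMO of partner B to the LUMO of partner A at B3LYP-D3(BJ)/ma-def2-SVP (with p functions on hydrogen), 7.0 eV, is larger than the gap from the HOMO of partner A to the LUMO of partner B at B3LYP-D3(BJ)/ma-def2-SVP (with p functions on hydrogen), 4.6 eV.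

Energies remain. What follows is electronic energy at ωB97M-V/def2-TZVP on geometries from B3LYP-D3(BJ)/ma-def2-SVP (with p functions on hydrogen) in a conductor-like polarizable continuum model of acetonitrile wherever nothing else is named, with each barrier counted from the complex of the two partners; the geometries were optimised in that medium too. Between the two ends of the path the calculation has a -5.9 kcal/mol reaction energy in electronic energy between the minima at the two ends of the path at ωB97M-V/def2-TZVP//B3LYP-D3(BJ)/ma-def2-SVP (with p functions on hydrogen) in a conductor-like polarizable continuum model of acetonitrile.

How much does the continuum matter to the climb? Going from the gas phase to a conductor-like polarizable continuum model of acetonitrile at B3LYP-D3(BJ)/ma-def2-SVP (with p functions on hydrogen), both on the geometries optimised in a conductor-like polarizable continuum model of acetonitrile, in electronic energy, lowers the barrier, counted from the complex of the two partners, by 10.1 kcal/mol. For comparison, going from the gas phase to a conductor-like polarizable continuum model of dichloromethane at B3LYP-D3(BJ)/ma-def2-SVP (with p functions on hydrogen), both on the geometries optimised in a conductor-like polarizable continuum model of acetonitrile, in electronic energy, lowers the barrier, counted from the complex of the two partners, by 8.8 kcal/mol. Likewise, going from the gas phase to a conductor-like polarizable continuum model of water at B3LYP-D3(BJ)/ma-def2-SVP (with p functions on hydrogen), both on the geometries optimised in a conductor-like polarizable continuum model of acetonitrile, in electronic energy, lowers the barrier, counted from the complex of the two partners, by 10.3 kcal/mol.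

And how high is the climb itself? Across the functionals, keeping the structures of the saddle point and of the minima on both sides as B3LYP-D3(BJ)/ma-def2-SVP (with p functions on hydrogen) gave them, the barrier in electronic energy above the complex of the two partners in a conductor-like polarizable continuum model of acetonitrile is 14.0 kcal/mol at B3LYP-D3(BJ)/ma-def2-SVP (with p functions on hydrogen), 21.0 kcal/mol at M06-2X/def2-TZVP, 16.5 kcal/mol at PBE0-D3(BJ)/def2-TZVP, 22.3 kcal/mol at ωB97X-D/def2-TZVP and 22.3 kcal/mol at ωB97M-V/def2-TZVP. The blind forecast of 19.0 kcal/mol for the barrier in electronic energy above the complex of the two partners at ωB97M-V/def2-TZVP//B3LYP-D3(BJ)/ma-def2-SVP (with p functions on hydrogen) in a conductor-like polarizable continuum model of acetonitrile came out 3.3 kcal/mol too low.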